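What the forecaster could see in this case was the structures, the bonds that change, the level and the medium, and no number of the calculation. The reaction as drawn is `CO[c:9]1[cH:2][cH:8][cH:5]c(=O)[o:3]1.CO[C:7]#[C:1]C>>CO[C@:9]12[CH:2]=[CH:8][C@H:5](C(=O)[O:3]1)[C:1](C)=[C:7]2OC`. The step drawn here, read from left to right, is a Diels-Alder reaction of a 2-pyrone with an alkyne. Partner A is `CO[c:9]1[cH:2][cH:8][cH:5]c(=O)[o:3]1`, which bears C2, O3, C5, C8 and C9, and partner B is `C[C:1]#[C:7]OC`, which bears C1 and C7.

On the ring of partner A, C9 bears the methoxy group and is bonded to C2 and to the ring oxygen O3, while C5 is bonded to C8 and to the carbonyl carbon. In partner B, C7 bears a methoxy group, C1 bears a methyl group, and the two are joined by a triple bond. Two bonds form, C5-C1 and C9-C7, and in the product the ester group spans C5 and C9.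

The forecaster reasoned that the methoxy group on C9 would push density into the ring and that the methoxy group on C7 would feed C1. The forecaster judged that neither partner would be a clear acceptor. The forecaster expected a mismatched pairing with a barrier above that of a well-matched pair. The ring of partner A was expected to pay a further cost as it bent out of planarity. The forecaster argued that C9 and C7 would repel each other as two oxygen-bearing carbons. The forecaster reasoned that C5-C1 would meet less of this repulsion, and that the transition state would be clearly asynchronous with C5-C1 the shorter bond. The forecaster pictured both distances as still remote from a single bond and the diene as already bent. The forecaster concluded that the transition state would be central on the path.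

The path has a single stage, and the saddle point on it has a single imaginary frequency of 484i cm-1. The optimised structure there has C5-C1 measuring 2.29 Å at the transition state. The forecast of 2.15 Å for C5-C1 was 0.14 Å too short, which counts as a hit. For the second new bond, the same structure has C9-C7 measuring 2.18 Å. The forecast of 2.50 Å for C9-C7 was 0.32 Å too long. C5-C1 at the transition state, 2.29 Å, is longer than C9-C7, 2.18 Å. The forecast that C5-C1 would be the shorter bond does not hold. Of the stretching of the two forming bonds in the imaginary mode, C5-C1 makes up 45%, and of the stretching of the two forming bonds in the imaginary mode, C9-C7 makes up 55%.

The bonding at this point comes next, and the charges are IAO charges and the bond orders are of Wiberg's kind, in the IAO basis, at B3LYP-D3(BJ)/def2-SVP. The ring of partner A shows C8-C2 with a bond order of 1.50 at the transition state, C5-C8 with a bond order of 1.37 and C2-C9 with a bond order of 1.25. The ring oxygen enters with C9-O3 with a bond order of 1.05, and partner B has C1-C7 with a bond order of 2.26. The bond order of C5-C1 at the transition state, 0.29, and that of C9-C7, 0.32, are about the same. C5-C1 stands at 31% of its change in bond order at the transition state, and C9-C7 stands at 34% of its change in bond order. The two forming bonds have made 33% of their change in bond order on average. The blind forecast that the transition state would be central does not hold: the saddle point is early.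

Turning to the energy, barriers are counted from the separated molecules; unless something else is named they are given in electronic energy, in the gas phase, at ωB97M-V/def2-TZVP//B3LYP-D3(BJ)/def2-SVP. Bending the partners into their saddle-point shapes costs an electronic distortion energy of partner A of 19.7 kcal/mol at B3LYP-D3(BJ)/def2-SVP in the gas phase. For the alkyne, the calculation has an electronic distortion energy of partner B of 18.8 kcal/mol at B3LYP-D3(BJ)/def2-SVP in the gas phase. Against these two stands an electronic interaction energy of -18.8 kcal/mol between the two distorted partners at the transition state at B3LYP-D3(BJ)/def2-SVP in the gas phase. The 19.7 kcal/mol of electronic energy to distort partner A, the 18.8 kcal/mol of electronic energy to distort partner B and the electronic interaction energy of -18.8 kcal/mol between them add up to the barrier of 19.7 kcal/mol in electronic energy above the separated molecules at B3LYP-D3(BJ)/def2-SVP in the gas phase. Across the whole step the calculation places a reaction energy in electronic energy between the separate, relaxed molecules of the two sides at ωB97M-V/def2-TZVP//B3LYP-D3(BJ)/def2-SVP in the gas phase that comes to -40.9 kcal/mol. On the geometries optimised at B3LYP-D3(BJ)/def2-SVP, the saddle point's and those of the minima on both sides, the barrier in electronic energy above the separated molecules in the gas phase comes to 19.7 kcal/mol at B3LYP-D3(BJ)/def2-SVP, 23.5 kcal/mol at B3LYP-D3(BJ)/def2-TZVP, 24.3 kcal/mol at M06-2X/def2-TZVP, 17.7 kcal/mol at PBE0-D3(BJ)/def2-SVP and 23.0 kcal/mol at ωB97M-V/def2-TZVP. The blind forecast of 27.0 kcal/mol for the barrier in electronic energy above the separated molecules at ωB97M-V/def2-TZVP//B3LYP-D3(BJ)/def2-SVP in the gas phase was 4.0 kcal/mol too high.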